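Start with the bonds, and keep the drawing in front of you: `C[C:5](=[CH2:8])[CH-:3][N+:6]#[C:7]C1CCCC1>>C[C:5]1=[CH:3][N:6]=[C:7](C2CCCC2)[CH2:8]1`. C7-C8 is the new bond. C5-C8 drops to a single bond, C3-C5 rises to a double bond, and C7-N6, drawn triple in the reactant, is drawn double in the product. The methyl group stays on C5 and the cyclopentyl group stays on C7. The new ring of the product has five atoms, one of them nitrogen.

As drawn, from left to right, this step is a 1,5-electrocyclisation of a C-vinyl nitrile ylide.

Now for the climb to the saddle point. How high is it? And when somebody quotes you one barrier, what exactly has that person chosen? Does the number move when you change the kind of energy, and does it move when you change the level?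

You need a convention before any number: barriers are counted from the reactant at its lowest located minimum; unless something else is named they are given in electronic energy, in the gas phase, at ωB97M-V/def2-TZVP//B3LYP-D3(BJ)/def2-SVP. With that fixed, this step has an 11.0 kcal/mol barrier in electronic energy above the reactant at its lowest located minimum at ωB97M-V/def2-TZVP//B3LYP-D3(BJ)/def2-SVP in the gas phase.

Keep the structures and change the kind of energy. Add zero-point energy, and what do you have? You have a 10.4 kcal/mol barrier in electronic energy with zero-point energy above the reactant at its lowest located minimum at ωB97M-V/def2-TZVP//B3LYP-D3(BJ)/def2-SVP in the gas phase. Beside it, at the level of the geometries, the barrier, counted from the reactant at its lowest located minimum, moves by 0.6 kcal/mol, which counts as about the same, when electronic energy with zero-point energy takes the place of electronic energy at B3LYP-D3(BJ)/def2-SVP in the gas phase. Pass to enthalpy, and the step has a 9.9 kcal/mol barrier in enthalpy above the reactant at its lowest located minimum at ωB97M-V/def2-TZVP//B3LYP-D3(BJ)/def2-SVP in the gas phase. At the level of the geometries, the barrier, counted from the reactant at its lowest located minimum, falls by 1.1 kcal/mol when enthalpy takes the place of electronic energy at B3LYP-D3(BJ)/def2-SVP in the gas phase.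

Next comes free energy, where the step has an 11.2 kcal/mol barrier in free energy (harmonic, 1 atm) above the reactant at its lowest located minimum at ωB97M-V/def2-TZVP//B3LYP-D3(BJ)/def2-SVP in the gas phase. And the low modes? Grimme's treatment gives each vibration an entropy between that of a harmonic oscillator and that of a free rotor, the softer the vibration the closer to the rotor, while zero-point energy and enthalpy stay harmonic. With that treatment the step has a 10.9 kcal/mol barrier in free energy (low modes after Grimme, 1 atm) above the reactant at its lowest located minimum at ωB97M-V/def2-TZVP//B3LYP-D3(BJ)/def2-SVP in the gas phase.

What about the standard state? Change it, and the harmonic treatment gives an 11.2 kcal/mol barrier in free energy (harmonic, 1 M) above the reactant at its lowest located minimum at ωB97M-V/def2-TZVP//B3LYP-D3(BJ)/def2-SVP in the gas phase. The treatment after Grimme then gives a 10.9 kcal/mol barrier in free energy (low modes after Grimme, 1 M) above the reactant at its lowest located minimum at ωB97M-V/def2-TZVP//B3LYP-D3(BJ)/def2-SVP in the gas phase.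

Now hold the kind of energy at the bare electronic one and change the level instead, on the same geometries. One set of structures, the saddle point and the minima on both sides as optimised at B3LYP-D3(BJ)/def2-SVP, gives a barrier in electronic energy above the reactant at its lowest located minimum in the gas phase of 13.9 kcal/mol at B3LYP-D3(BJ)/def2-SVP, 13.7 kcal/mol at B3LYP/6-31G(d), 13.2 kcal/mol at B3LYP-D3(BJ)/def2-TZVP, 13.0 kcal/mol at ωB97X-D/def2-SVP and 11.0 kcal/mol at ωB97M-V/def2-TZVP.

Take the levels one at a time, each against the level of the geometries. For the first, going from B3LYP-D3(BJ)/def2-SVP to B3LYP/6-31G(d)//B3LYP-D3(BJ)/def2-SVP, in electronic energy in the gas phase, moves the barrier, counted from the reactant at its lowest located minimum, by 0.2 kcal/mol, which counts as about the same. For the second, going from B3LYP-D3(BJ)/def2-SVP to B3LYP-D3(BJ)/def2-TZVP//B3LYP-D3(BJ)/def2-SVP, in electronic energy in the gas phase, moves the barrier, counted from the reactant at its lowest located minimum, by 0.7 kcal/mol, which counts as about the same. For the third, going from B3LYP-D3(BJ)/def2-SVP to ωB97X-D/def2-SVP//B3LYP-D3(BJ)/def2-SVP, in electronic energy in the gas phase, moves the barrier, counted from the reactant at its lowest located minimum, by 0.9 kcal/mol, which counts as about the same.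

And where does the step lead? The path shows a reaction energy of -40.5 kcal/mol in electronic energy between the minima at the two ends of the path at B3LYP-D3(BJ)/def2-SVP in the gas phase. The step has a reaction energy of -49.1 kcal/mol in electronic energy between the minima at the two ends of the path at ωB97M-V/def2-TZVP//B3LYP-D3(BJ)/def2-SVP in the gas phase.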